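`COC[C:2]1([N+:6](=[O:1])[O-:9])CCCCC[CH2:4]1>>COC[C:2]1=[CH:4]CCCCC1.[N:6](=[O:1])[OH:9]`

`C[C:2]1([N+:6](=[O:1])[O-:9])CCCCC[CH2:4]1>>C[C:2]1=[CH:4]CCCCC1.[N:6](=[O:1])[OH:9]`

Read from left to right, both reactions drawn here are of one class: each is a five-centre loss of nitrous acid from a nitroalkane.

The single change between the two structures is the group on C2: the methoxymethyl member carries a methoxymethyl group there, and the methyl member carries a methyl group. Each reactant is built on a saturated ring of seven carbon atoms, one of which bears both a nitro group and the varied group. In both members that ring carbon is C2, joined by the C2-N6 bond to the nitrogen N6, which holds the oxygen atoms O1 and O9. Its ring neighbour C4 bears the hydrogen H4. The same bonds change in both members: the H4-O9 bond forms, the H4-C4 bond breaks, the C2-N6 bond breaks, and C4-C2 rises to a double bond. The varied group is attached directly to C2, an atom of the reacting set, and none of its own bonds changes. In the methoxymethyl member, one methylene carbon separates the ether oxygen from C2. The organic product of each member is a cycloheptene with the varied group on the alkene carbon C2 and one hydrogen on the alkene carbon C4. The other product, the same for both, is nitrous acid, with the former H4 now on O9.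

The geometries come from the gas phase for both media; no lower barrier is named where the two lie within 1.0 kcal/mol; both members' barriers are counted from the reactant at its lowest located minimum; every barrier below is an electronic energy at B3LYP-D3(BJ)/def2-SVP.

In the gas phase, the methoxymethyl member has a barrier of 44.4 kcal/mol and the methyl member one of 39.2 kcal/mol; the methyl member's is the lower by 5.2 kcal/mol.

The barriers in a conductor-like polarizable continuum model of toluene are 44.2 kcal/mol for the methoxymethyl member and 38.9 kcal/mol for the methyl member; the methyl member's is the lower by 5.3 kcal/mol.

Between the gas phase and the conductor-like model of toluene the two barriers move by -0.2 kcal/mol (the methoxymethyl member) and -0.3 kcal/mol (the methyl member); with its sign, as the methyl member's barrier less the methoxymethyl member's, the gap reads -5.2 kcal/mol and then -5.3 kcal/mol: a move of 0.1 kcal/mol.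

Taking the counted pairs of the class together, 88 pairs of 93 reactions, barriers move by 0.2 kcal/mol in the median, gaps by 0.2 kcal/mol, each taken without its sign; in eight of ten pairs the gap moves by 0.5 kcal/mol at most; where the gap is called in the gas phase, in 46 pairs, the order holds in the conductor-like model of toluene in 43, turns in none and is too close to call in 3; the class's count takes in this pair too.

If a further pair of this class is in question, carry the gap over from the gas phase to the conductor-like model of toluene unchanged and allow 0.5 kcal/mol, which covers eight cases of ten; a single barrier moves no further here than a gap: 0.2 kcal/mol in the median against 0.2 kcal/mol; these numbers are on the change of medium alone, not on how true the continuum model is.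

The gap of this pair moves by 0.1 kcal/mol, which lies within the 0.5 kcal/mol that covers eight cases of ten; and the order stands: the lower barrier is the methyl member's in the gas phase and in the conductor-like model of toluene.

How often such an estimate holds was counted on some computed cases of the class; for further cases it may hold less often.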